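`C[C@@]1(S(C)(=O)=O)C[C@@H:8]2[N:2]=[N:7][C@H:6]1[CH:3]=[N:5]2`

We start with what sits on the reacting atoms of our bicycle. C6 and C8 are the two bridgeheads, and each carries one hydrogen. C6 is bonded to a quaternary carbon that holds a methyl group and a methylsulfonyl group, while C8 is bonded to the methylene attached to that same carbon. Three bridges of two atoms each link C6 and C8: that carbon with its methylene, N7 and N2 joined by a double bond, and C3 and N5 joined by a double bond.

On the board the step is `C[C@@]1(S(C)(=O)=O)C[C@@H:8]2[N:2]=[N:7][C@H:6]1[CH:3]=[N:5]2>>C[C@@]1(S(C)(=O)=O)C[CH:8]=[N:5][CH:3]=[CH:6]1.[N:7]#[N:2]`. Both bonds that tie the nitrogen bridge to the bridgeheads, C6-N7 and N2-C8, break, and the two nitrogens leave as dinitrogen, with N7-N2 going from a double bond to a triple bond. What remains is a six-membered ring: C6-C3 rises to a double bond, C8-N5 rises to a double bond, and N5-C3 drops to a single bond. As drawn, from left to right, this step is a retro-Diels-Alder loss of dinitrogen from the bicyclic adduct of an azine and an alkene.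

We have one saddle point for this step, and it was optimised at B3LYP-D3(BJ)/def2-SVP, as were the minima on both sides. Two further levels enter as single points on those same geometries. How high is the barrier at each of the three? What does going from the geometry's own level to each of the others do to it? And how does the energy between the two sides come out at each one?

Unless something else is named, an energy here is an electronic energy at B3LYP-D3(BJ)/def2-SVP in the gas phase, and a barrier is counted from the reactant at its lowest located minimum. We take the two single points in turn. Set against B3LYP-D3(BJ)/def2-SVP, M06-2X/6-31G(d)//B3LYP-D3(BJ)/def2-SVP raises the barrier, counted from the reactant at its lowest located minimum, by 3.0 kcal/mol, both in electronic energy in the gas phase. The second single point comes next. Set against B3LYP-D3(BJ)/def2-SVP, PBE0-D3(BJ)/def2-TZVP//B3LYP-D3(BJ)/def2-SVP raises the barrier, counted from the reactant at its lowest located minimum, by 3.4 kcal/mol, both in electronic energy in the gas phase.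

Now the barriers themselves, in the same order of levels. The barrier in electronic energy above the reactant at its lowest located minimum in the gas phase, always with the saddle point and the minima on both sides as optimised at B3LYP-D3(BJ)/def2-SVP, comes to 10.2 kcal/mol at B3LYP-D3(BJ)/def2-SVP, 13.2 kcal/mol at M06-2X/6-31G(d) and 13.6 kcal/mol at PBE0-D3(BJ)/def2-TZVP.

That leaves the two sides of the step, with the dinitrogen gone and each molecule relaxed. On the geometry's own level we write down a reaction energy in electronic energy between the separate, relaxed molecules of the two sides at B3LYP-D3(BJ)/def2-SVP in the gas phase that comes to -34.3 kcal/mol. The first single point gives a reaction energy in electronic energy between the separate, relaxed molecules of the two sides at M06-2X/6-31G(d)//B3LYP-D3(BJ)/def2-SVP in the gas phase that comes to -32.9 kcal/mol. The second single point gives a reaction energy in electronic energy between the separate, relaxed molecules of the two sides at PBE0-D3(BJ)/def2-TZVP//B3LYP-D3(BJ)/def2-SVP in the gas phase that comes to -29.6 kcal/mol. Outside that comparison, ωB97M-V/def2-TZVP, which benchmarks usually find more accurate, gives this step a reaction energy of -36.7 kcal/mol on the same geometries. ωB97M-V/def2-TZVP also gives this step a barrier of 14.3 kcal/mol, though there it is not clearly the better level.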